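`[Pd+:5]([c:1]1[nH]c(nc1C1=NO[C@@H](C#N)C1)CCCC)(<-[OH:6][B-:4]1([c:3]2ccc(F)cc2)OCCO1)<-[P:2](C1CCCCC1)(C1CCCCC1)C1CCCCC1`

Next to the metal sit C1 of an imidazole ring, P2 and the hydroxyl oxygen O6, as the step draws them: `[Pd+:5]([c:1]1[nH]c(nc1C1=NO[C@@H](C#N)C1)CCCC)(<-[OH:6][B-:4]1([c:3]2ccc(F)cc2)OCCO1)<-[P:2](C1CCCCC1)(C1CCCCC1)C1CCCCC1>>[Pd:5](<-[OH:6][B:4]1OCCO1)([c:1]1c(nc([nH]1)CCCC)C1C[C@H](C#N)ON=1)([c:3]1ccc(cc1)F)<-[P:2](C1CCCCC1)(C1CCCCC1)C1CCCCC1`. P2 belongs to tricyclohexylphosphine. The imidazole also carries a butyl chain and a dihydroisoxazole ring with a nitrile on it, and these groups stay away from the metal. O6 is bonded to B4, which also holds a glycol ring and C3 of a para-fluorophenyl group, and that aryl group is the traveller. The step is an aryl transfer from boron to palladium (a transmetalation). The drawing puts a plus charge on palladium and a minus charge on boron, and both charges are gone at the end, where boron keeps O6 and its glycol ring. The source of both energies and geometries is the neural network potential OrbMol v2. The start is the first minimum, the end is the second minimum, and the transition state lies between them.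

The drawing leaves some things open. Where is the aryl group before it moves? Where does it arrive, relative to the other groups on the metal? What happens to the link to O6, to the link to the imidazole and to the shape at boron along the way?

C3 already touches Pd5 at the start, though the drawing shows no bond between the two. The bond Pd5-C3 is completed, and C3-B4 is lost. Follow the carbon on its way across. At the transition state Pd5-C3 comes to 2.15 Å; it is 2.37 Å in the first minimum and 2.04 Å in the second minimum. C3-B4 is 1.64 Å in the first minimum and 2.02 Å at the saddle point. Now look at the metal. Around Pd5, C3 faces P2 and O6 faces C1 at the saddle point. In the first minimum the angle C3-Pd5-O6 is 68°, at the transition state 79°, in the second minimum 87°. Pd5-O6 is 2.11 Å in the first minimum and 2.15 Å at the saddle point. Pd5-C1 is 1.96 Å at all three points. The boron end has its own story to tell. The sum of the three oxygen-boron-oxygen angles at B4 goes from 324° in the first minimum to 342° in the transition structure and to 360° in the second minimum. The potential was trained to match ωB97M-V with def2-TZVPD. With the shape in hand, we can turn to the energies of the step. Barriers start from the starting minimum, as gas-phase electronic energy, where nothing else is named. The aryl transfer has a 12.3 kcal/mol barrier in electronic energy and a free energy barrier of 11.3 kcal/mol at 298 K (Grimme's treatment of low modes). A single initial conformer stands behind the barrier. The end lies at 0.4 kcal/mol in electronic energy against the start, which counts as level, and in free energy at 298 K, the end minus the start is -0.5 kcal/mol. No further arrangement of the groups round palladium was computed.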